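Let us put the reaction on the board and look at it together: `N(C(=O)Nc1[c:1]([O-:9])cc([N+](=O)[O-])cc1)c1cc(C)ccc1C.c1c(F)ccc([CH2:5][Br:7])c1>>[O-][N+](c1c[c:1](c(NC(=O)Nc2cc(C)ccc2C)cc1)[O:9][CH2:5]c1ccc(F)cc1)=O.[Br-:7]`. The forecaster pictured O9 attacking C5 from the rear while bromide left in one step. In kind, the step is a displacement of halide from an alkyl halide by an aryloxide. Reading the drawing ourselves, we see that the substrate carries O9 on its ring, bound to C1, and that the fluorobenzyl bromide carries C5 and Br7. Two bonds are at stake: O9-C5 forms and C5-Br7 breaks.

Let us stay a while with the forecaster's reasoning. The forecaster judged the oxide on O9 to be no fierce nucleophile. It reasoned that the nitro group meta to O9 would spread the charge across the ring. It also reasoned that a contact from the neighbouring urea to O9 would have to loosen as the oxygen turned toward C5. The forecaster thought that both effects would raise the barrier. On the other side, the forecaster judged the benzylic carbon C5 to be a favourable centre. Bromide should be a good leaving group, and the para fluorine should change little. The forecaster pictured a loose transition state with C5-Br7 stretched and O9-C5 long. The forecaster inferred one figure for the barrier and one length for each of the two bonds.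

Now we turn to the calculation. The source of the energies and structures is the neural network potential OrbMol v2. Energies are gas-phase free energy (Grimme's treatment of low modes, at 298 K and 1 atm), counted from the partners' complex, unless noted.

How high does this step stand? We find a 15.5 kcal/mol barrier. The blind forecast of 13.0 kcal/mol for the barrier proved 2.5 kcal/mol too low. A single initial conformer underlies the barrier.

Before we go on to the bonds, one agreement on terms: GFN2-xTB provided both the charges and the Wiberg bond orders. With that agreed, we look at the saddle point. We write up a bond order of 0.29 for O9-C5 at the saddle point and a bond order of 0.49 for C5-Br7. Beside them on the board goes a bond order of 1.28 for C1-O9. For the two partners, the substrate has given up charge at the transition state, and the fluorobenzyl bromide has taken up charge at the saddle point.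

What about the distances? Take the carbon-bromine distance, where we write C5-Br7 measuring 1.97 Å at the path's start and C5-Br7 measuring 2.45 Å at the saddle point. The guess of 2.40 Å for C5-Br7 proved 0.05 Å too short. The carbon-oxygen distance stands beside it, with an O9-C5 length of 1.44 Å at the path's end and O9-C5 measuring 2.04 Å at the saddle point. The forecast of 2.04 Å for O9-C5 proved right to the printed digit. The potential stands in for ωB97M-V/def2-TZVPD.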